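`COC(=O)c1ccc([C@@H:3]2[CH:6]=[CH:8][CH2:4][S@@:7](=O)[O:9]2)cc1`

Which groups sit on the reacting atoms? C3 carries a benzene ring with a methyl ester group in the para position, and it is bonded to the ring oxygen O9. C4 is a methylene carbon bonded to S7. S7 bears a doubly bonded oxygen of its own beside O9. C6 and C8 share the ring's double bond. Together these atoms close a six-membered ring.

What does the drawn step do to this ring? The reaction is `COC(=O)c1ccc([C@@H:3]2[CH:6]=[CH:8][CH2:4][S@@:7](=O)[O:9]2)cc1>>COC(=O)c1ccc(/[CH:3]=[CH:6]\[CH:8]=[CH2:4])cc1.O=[S:7]=[O:9]`.

The step drawn here, read from left to right, is a retro-hetero-Diels-Alder loss of sulfur dioxide from a sultine to a diene.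

Two bonds break, C4-S7 and C3-O9. C4-C8 rises to a double bond, C6-C3 rises to a double bond, and C8-C6 drops to a single bond. O9-S7 rises to a double bond in the sulfur dioxide that leaves.

How much should the step cost? The forecaster reasoned that sultines of this type were weakly bound adducts formed reversibly from a diene and sulfur dioxide. It expected a fragmentation barrier held down by that weak binding. The aryl ring on C3 should help further by taking up charge or radical density as the carbon-oxygen bond lengthened. The forecaster expected the two molecules to lie above the ring in electronic energy, by roughly the bonding that held the adduct together.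

How high is the barrier, then? Energies are given in electronic energy at ωB97M-V/def2-TZVP//B3LYP-D3(BJ)/def2-SVP in the gas phase, unless something else is named, and a barrier is counted from the reactant at its lowest located minimum. The path computed for this step runs through the endo saddle point. The calculation places the saddle point at a barrier in electronic energy above the reactant at its lowest located minimum at ωB97M-V/def2-TZVP//B3LYP-D3(BJ)/def2-SVP in the gas phase that comes to 26.0 kcal/mol. The blind forecast of 20.0 kcal/mol for the barrier in electronic energy above the reactant at its lowest located minimum at ωB97M-V/def2-TZVP//B3LYP-D3(BJ)/def2-SVP in the gas phase lies 6.0 kcal/mol under the calculated value.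

What do other kinds of energy make of the same saddle point? The ladder starts with a barrier in electronic energy with zero-point energy above the reactant at its lowest located minimum at ωB97M-V/def2-TZVP//B3LYP-D3(BJ)/def2-SVP in the gas phase that comes to 24.4 kcal/mol. Its next rung is a barrier in enthalpy above the reactant at its lowest located minimum at ωB97M-V/def2-TZVP//B3LYP-D3(BJ)/def2-SVP in the gas phase that comes to 24.5 kcal/mol. Then comes a barrier in free energy (harmonic, 1 atm) above the reactant at its lowest located minimum at ωB97M-V/def2-TZVP//B3LYP-D3(BJ)/def2-SVP in the gas phase that comes to 25.1 kcal/mol. The treatment of low modes yields a barrier in free energy (low modes after Grimme, 1 atm) above the reactant at its lowest located minimum at ωB97M-V/def2-TZVP//B3LYP-D3(BJ)/def2-SVP in the gas phase that comes to 24.6 kcal/mol. A standard state names the concentration at which a dissolved species is counted in its free energy. The harmonic rung on this footing is a barrier in free energy (harmonic, 1 M) above the reactant at its lowest located minimum at ωB97M-V/def2-TZVP//B3LYP-D3(BJ)/def2-SVP in the gas phase that comes to 25.1 kcal/mol. The final rung is a barrier in free energy (low modes after Grimme, 1 M) above the reactant at its lowest located minimum at ωB97M-V/def2-TZVP//B3LYP-D3(BJ)/def2-SVP in the gas phase that comes to 24.6 kcal/mol. Seen as a shift, going from electronic energy to electronic energy with zero-point energy at B3LYP-D3(BJ)/def2-SVP in the gas phase lowers the barrier, counted from the reactant at its lowest located minimum, by 1.5 kcal/mol. Seen the same way, going from electronic energy to free energy (harmonic, 1 atm) at B3LYP-D3(BJ)/def2-SVP in the gas phase moves the barrier, counted from the reactant at its lowest located minimum, by 0.9 kcal/mol, which counts as about the same.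

What do other levels make of the same geometries? With the saddle point and the minima on both sides kept as optimised at B3LYP-D3(BJ)/def2-SVP, the barrier in electronic energy above the reactant at its lowest located minimum in the gas phase comes to 20.2 kcal/mol at B3LYP-D3(BJ)/def2-SVP, 18.7 kcal/mol at B3LYP-D3(BJ)/6-31G(d), 21.4 kcal/mol at PBE0-D3(BJ)/def2-TZVP and 26.0 kcal/mol at ωB97M-V/def2-TZVP. Set against the geometry's own level, in electronic energy in the gas phase, the change from B3LYP-D3(BJ)/def2-SVP to B3LYP-D3(BJ)/6-31G(d)//B3LYP-D3(BJ)/def2-SVP lowers the barrier, counted from the reactant at its lowest located minimum, by 1.5 kcal/mol. On the same comparison, in electronic energy in the gas phase, the change from B3LYP-D3(BJ)/def2-SVP to PBE0-D3(BJ)/def2-TZVP//B3LYP-D3(BJ)/def2-SVP raises the barrier, counted from the reactant at its lowest located minimum, by 1.3 kcal/mol.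

Where does the step lead? The path ends with a reaction energy in electronic energy between the minima at the two ends of the path at ωB97M-V/def2-TZVP//B3LYP-D3(BJ)/def2-SVP in the gas phase that comes to 6.6 kcal/mol. The geometry's own level has a reaction energy in electronic energy between the minima at the two ends of the path at B3LYP-D3(BJ)/def2-SVP in the gas phase that comes to 7.9 kcal/mol. Full separation gives a reaction energy in electronic energy between the separate, relaxed molecules of the two sides at ωB97M-V/def2-TZVP//B3LYP-D3(BJ)/def2-SVP in the gas phase that comes to 8.3 kcal/mol. The blind forecast of 7.0 kcal/mol for the reaction energy in electronic energy between the separate, relaxed molecules of the two sides at ωB97M-V/def2-TZVP//B3LYP-D3(BJ)/def2-SVP in the gas phase lies 1.3 kcal/mol under the calculated value and counts as a hit.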